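Let us start with what stands on the board. The reactant is `C#C/[CH:7]=[CH:9]\[N:4](C)[NH2:3]`, and the step we want to follow is `C#C/[CH:7]=[CH:9]\[N:4](C)[NH2:3]>>C#C[CH2:7]/[CH:9]=[N+:4](/C)[NH-:3]`. C7 and C9 are the two carbons of a double bond. C7 carries an ethynyl group, and C9 is attached to N4. N4 bears a methyl group and the terminal nitrogen N3, which has two hydrogens, one of them H3. In the product `C#C[CH2:7]/[CH:9]=[N+:4](/C)[NH-:3]` the former H3 sits on C7. So N3-H3 breaks and C7-H3 forms. C7-C9 drops to a single bond, N4-C9 rises to a double bond, N4 is drawn with a formal positive charge and N3 with a formal negative one. The atoms H3, N3, N4, C9 and C7 make up a ring of five at the transition state.

What would one say with only these drawings in hand? The forecaster reasoned that a ring of five atoms would leave the moving hydrogen without a relaxed geometry, and that this should push the barrier up. It reasoned that the lone pair on N4 and the alkyne on C7 should give some help at the carbon that takes the hydrogen. The forecaster thought the charge-separated product would get no stabilisation from a surrounding medium, and that the step should be uphill. From that the forecaster concluded that the transition state would look like the product. It pictured the bond to nitrogen as largely gone there, while the bond to carbon would still be forming. The forecaster expected no intermediate, with hydrogen transfer and the shift of the pi system as one continuous motion.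

Now we walk along the path, and we need our conventions in place. For the energies, unless something else is named, an energy here is an electronic energy at B3LYP-D3(BJ)/def2-SVP in the gas phase, and a barrier is counted from the minimum at the reactant end of the path. For the bonds, the bond orders are of Wiberg's kind, in the IAO basis and the charges are IAO charges.

We look at where H3 stands between its two partners on the reactant side of the stretch: at 24% of the stretch of the path in which the bonds change the electronic energy at B3LYP-D3(BJ)/def2-SVP in the gas phase is 31.6 kcal/mol above the minimum at the reactant end of the path, with C7-H3 at 1.87 Å (bond order 0.09), N3-H3 at 1.05 Å (0.81).

Next we ask where the top of the path lies. The calculation places it such that the transition state comes at 55% of the stretch of the path in which the bonds change. For the height of that top the calculation gives a barrier in electronic energy above the minimum at the reactant end of the path at B3LYP-D3(BJ)/def2-SVP in the gas phase that comes to 44.7 kcal/mol. Right beside it, on the same geometries, stands a barrier in electronic energy above the minimum at the reactant end of the path at ωB97M-V/def2-TZVP//B3LYP-D3(BJ)/def2-SVP in the gas phase that comes to 44.2 kcal/mol. On the height: the blind forecast of 33.0 kcal/mol for the barrier in electronic energy above the minimum at the reactant end of the path at B3LYP-D3(BJ)/def2-SVP in the gas phase came out 11.7 kcal/mol too low.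

How far have the two bonds to H3 come at that top? By the calculation, N3-H3 and C7-H3 are about equally far along at the transition state. On the position of the top: the blind forecast that the transition state would be late does not hold: judged by how far the bond changes have come, the transition state is central.

Then the question of sequence for the two bonds to H3. The calculation finds that N3-H3 is half changed at 54% of the stretch of the path in which the bonds change, and that C7-H3 is half changed at 56% of that stretch. On the sequence: the blind forecast that N3-H3 would change before C7-H3 along the path stays open: the calculation does not settle it.

On the shape of the profile: the forecast that the path would run in one stage holds: the path has a single stage.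

What remains is the product end, where we look again at H3 and its two partners: at 100% of the stretch of the path in which the bonds change the electronic energy at B3LYP-D3(BJ)/def2-SVP in the gas phase is 27.7 kcal/mol above the minimum at the reactant end of the path, with C7-H3 at 1.11 Å (bond order 0.85), N3-H3 at 2.01 Å (0.06).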